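`Cc1cc(C2OCCO2)c[n:6][c:5]1[N:7]=[N+:9]=[N-:4]`

One bond has to be made, N6-N4, and no bond has to be broken as drawn: `Cc1cc(C2OCCO2)c[n:6][c:5]1[N:7]=[N+:9]=[N-:4]>>Cc1cc(C2OCCO2)c[n:6]2[c:5]1[n:7][n:9][n:4]2`. As drawn, from left to right, this step is an azide-tetrazole ring closure. On the left, in `Cc1cc(C2OCCO2)c[n:6][c:5]1[N:7]=[N+:9]=[N-:4]`, a pyridine ring carries the azide chain on C5: C5 is bonded to N7, N7 to N9, and N9 to N4. N6 is the ring nitrogen bonded to C5. N4 is the outer end of the chain, so joining N4 to N6 ties the chain back into a ring.

On the right, `Cc1cc(C2OCCO2)c[n:6]2[n:4][n:9][n:7][c:5]12` has a five-membered ring of four nitrogens and one carbon, fused to the six-membered ring. The methyl group and the acetal ring stand on the same carbons on both sides and take no part in the drawn change. The drawing has more to look at along the chain. C5-N7 is drawn single on the left and N9-N4 is drawn double there; on the right both lie in the new ring. For a chemist with this azide in hand, the practical matters are what it costs in energy to join N4 to N6, and how the two sides of the drawing compare in energy.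

Throughout, energies are given in electronic energy at B3LYP-D3(BJ)/def2-SVP in the gas phase and a barrier is counted from the minimum at the reactant end of the path, unless something else is named. As for N6-N4, by bond order is meant the Wiberg bond order in the IAO basis.

Start with the two atoms N6 and N4: 2% of the way along the stretch of the path in which the bonds change, the electronic energy at B3LYP-D3(BJ)/def2-SVP in the gas phase lies 13.7 kcal/mol above the minimum at the reactant end of the path; N6-N4 measures 2.45 Å (bond order 0.09). The next place to stop is the top of the path. Where does the transition state lie? The transition state comes at 46% of the stretch of the path in which the bonds change. How high is it? The calculation puts the climb at a 19.4 kcal/mol barrier in electronic energy above the minimum at the reactant end of the path at B3LYP-D3(BJ)/def2-SVP in the gas phase, beside a 19.2 kcal/mol barrier in electronic energy above the minimum at the reactant end of the path at ωB97M-V/def2-TZVP//B3LYP-D3(BJ)/def2-SVP in the gas phase. How far has the forming bond N6-N4 come at that point? At the transition state the forming bond stands at 35% of its change in bond order; under 40% counts as early and over 60% as late, so it is early; the per cent of the stretch measures something else, the place on the way. And where along the stretch does N6-N4 reach the midpoint of its change? N6-N4 is half changed at 60% of the stretch of the path in which the bonds change.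

Now the same two atoms, N6 and N4, once more: 76% of the way along the stretch of the path in which the bonds change, the electronic energy at B3LYP-D3(BJ)/def2-SVP in the gas phase lies 14.2 kcal/mol above the minimum at the reactant end of the path; N6-N4 measures 1.68 Å (bond order 0.82). At 76% of that stretch the path is not yet at its end: the energy there lies 14.8 kcal/mol above the minimum at the product end of the path. The calculation finds a -0.6 kcal/mol reaction energy in electronic energy between the minima at the two ends of the path at B3LYP-D3(BJ)/def2-SVP in the gas phase.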